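The forecaster could see only the structures, the bonds that change, the level of theory and the medium; it could see no number of the calculation. The reaction as drawn is `C[S-:2].C[S:4](=O)(=O)[N:5]1C[CH2:1]1>>C[S:2][CH2:1]C[N-:5][S:4](C)(=O)=O`. As drawn, from left to right, this step is a ring opening of an aziridine by an anionic nucleophile. Partner A is `C[S-:2]`, which bears S2, and partner B is `C[S:4](=O)(=O)[N:5]1C[CH2:1]1`, which bears C1, S4 and N5. Partner A carries its negative charge on S2. Partner B is a three-membered ring of N5, C1 and one further carbon, and N5 also carries a methylsulfonyl group through S4. In the product S2 is joined to C1, the ring is open and N5 bears the negative charge. S2-C1 forms and C1-N5 breaks. How high is the barrier, how long are the forming and the breaking bond at the transition state, and how far along is that structure?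

The forecaster reasoned that the sulfonyl group would make N5 a good leaving group. It reasoned that the charge arriving on that nitrogen would spread into the sulfonyl oxygens. The forecaster argued that opening the ring should supply a further driving force. Partner A should be soft and polarizable, which the forecaster judged well suited to attack at a saturated carbon. The step should release a good deal of energy, and its transition state should come early. The forecaster pictured S2-C1 as still long at that point and C1-N5 as stretched only in part. It expected the ring to be noticeably opened all the same. The forecaster reasoned from a typical finished sulfur-carbon bond to the stretch that an early transition state should allow. The forecaster judged C1-N5 in the same way from its normal length in the ring. The forecaster judged the transition state early from the partial progress of both bonds. The forecaster argued that the medium should stabilise the localised charge of the reactant more than the diffuse charge at the transition state. That should add somewhat to the barrier counted from the complex. The forecaster concluded that the intrinsic reactivity of a sulfonyl-bearing ring should still hold that barrier down.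

What follows is electronic energy at ωB97M-V/def2-TZVP on geometries from B3LYP-D3(BJ)/ma-def2-SVP (with p functions on hydrogen) in a conductor-like polarizable continuum model of methanol wherever nothing else is named, with each barrier counted from the complex of the two partners; the geometries were optimised in that medium too. Along the path the bonds change in one stage. The calculation gives a barrier of 14.5 kcal/mol in electronic energy above the complex of the two partners at ωB97M-V/def2-TZVP//B3LYP-D3(BJ)/ma-def2-SVP (with p functions on hydrogen) in a conductor-like polarizable continuum model of methanol. The blind forecast of 13.0 kcal/mol for the barrier in electronic energy above the complex of the two partners at ωB97M-V/def2-TZVP//B3LYP-D3(BJ)/ma-def2-SVP (with p functions on hydrogen) in a conductor-like polarizable continuum model of methanol came out 1.5 kcal/mol too low, which counts as a hit. The step as a whole carries a -29.5 kcal/mol reaction energy in electronic energy between the minima at the two ends of the path at ωB97M-V/def2-TZVP//B3LYP-D3(BJ)/ma-def2-SVP (with p functions on hydrogen) in a conductor-like polarizable continuum model of methanol.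

Turning to the new bond, the product has S2-C1 at 1.83 Å at the product end of the path. The optimised transition state has S2-C1 at 2.65 Å at the transition state. The forecast of 2.45 Å for S2-C1 came out 0.20 Å too short. The ring bond enters the step with C1-N5 at 1.48 Å at the reactant end of the path, and the transition state has C1-N5 at 1.83 Å at the transition state. The forecast of 2.00 Å for C1-N5 came out 0.17 Å too long. That structure also shows an angle S2-C1-N5 of 157° at the transition state.

The bond orders are of Wiberg's kind, in the IAO basis and the charges are IAO charges, at B3LYP-D3(BJ)/ma-def2-SVP (with p functions on hydrogen). The computed transition state has an S2-C1 bond order of 0.28 at the transition state, a C1-N5 bond order of 0.57 and an S4-N5 bond order of 0.89. Between the partners, partner A has given up 0.24 e of charge at the transition state and partner B has taken up 0.24 e of charge at the transition state. On two single atoms, the reactant end shows a charge of -0.91 e on S2 at the reactant end of the path beside a charge of -0.52 e on N5. The transition state shows a charge of -0.68 e on S2 at the transition state beside a charge of -0.69 e on N5.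

How far have the bonds come? S2-C1 has made 29% of its change in bond order, and C1-N5 has made 41% of its change in bond order. On average the two forming and breaking bonds stand at 35% of their change in bond order. The blind forecast that the transition state would be early holds: this is an early transition state.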